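`C=[C:4](C)[C:7](=O)O/[CH:9]=[CH:2]/N`

Student: How does the acyl carbon get from C4 to C9 in this rearrangement, and how high is the climb?

Start with what is drawn. The reactant is `C=[C:4](C)[C:7](=O)O/[CH:9]=[CH:2]/N`. C4 is an alkene carbon that carries a methyl group and a terminal methylene group, and it is bonded to the carbonyl carbon C7. C7 is joined through the ester oxygen to C9, and C9 is double-bonded to C2, which bears the amino group. The product is `C=[C:4](C)[C@@H:2](N)[C@@H:9]1O[C:7]1=O`. There C7, C9 and the ester oxygen make a ring of three atoms, and C2 sits outside that ring with the amino group and the isopropenyl unit on it. Reading one structure against the other, C7-C9 forms, C4-C2 forms, C7-C4 breaks, and C9-C2 drops to a single bond. The reacting atoms C7, C9, C2 and C4 make up a ring of four atoms at the transition state.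

What would one say from the structures alone? A forecaster who saw no number reasoned, mistakenly, that the amino group should make C2 the attacking carbon, whereas in an enamine it makes the far carbon, here C9, the nucleophilic one. From that premise the forecaster reasoned that the contact of C2 with C4 should develop first, with the acyl shift coming afterwards, so it expected one transition state but a path in two recognisable stages. For the shift itself the forecaster pictured C7 bridging its old and new partners, so the new bond to C9 should be made before the old bond to C4 is given up. The forecaster argued that the small lactone ring and the lost conjugation should make the step costly, so the transition state should lie late. The forecaster expected the barrier to be large for the same reasons.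

Now walk the path. Two conventions come beforehand: what follows is electronic energy at B3LYP-D3(BJ)/def2-SVP in the gas phase wherever nothing else is named, with each barrier counted from the minimum at the reactant end of the path, and the charges are IAO charges and the bond orders are of Wiberg's kind, in the IAO basis.

Look at the four reacting carbons where the bond changes begin, and ask which pair already stands in contact. 1% into the stretch of the path in which the bonds change, the electronic energy at B3LYP-D3(BJ)/def2-SVP in the gas phase stands at 36.4 kcal/mol above the minimum at the reactant end of the path; C7-C9 is 2.02 Å long (bond order 0.10), C4-C2 is 2.61 Å long (0.02), C7-C4 is 1.51 Å long (0.97).

Next, ask where the top lies. In the calculation, the transition state comes at 60% of the stretch of the path in which the bonds change. The geometry there is worth a look at all three bonds at once: 60% into the stretch of the path in which the bonds change, the electronic energy at B3LYP-D3(BJ)/def2-SVP in the gas phase stands at 89.2 kcal/mol above the minimum at the reactant end of the path; C7-C9 is 1.49 Å long (bond order 0.84), C4-C2 is 2.09 Å long (0.39), C7-C4 is 1.80 Å long (0.56). On the position of the saddle point, the blind forecast that the transition state would be late does not hold: judged by how far the bond changes have come, the transition state is central.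

Do the bonds change one after the other? C7-C9 reaches half of its change at 32% of the stretch of the path in which the bonds change, and C7-C4 reaches half of its change at 63% of that stretch. The blind forecast that C7-C9 would change before C7-C4 along the path holds: along the path C7-C4 lags behind C7-C9. For the second new bond, C4-C2 reaches half of its change at 65% of the stretch of the path in which the bonds change. The blind forecast that the contact of C2 with C4 would develop first does not hold: C4-C2 lags behind C7-C9. As to the partition of the path, the blind forecast that the path would run in two stages does not hold: the path runs in one stage.

Now go to the far end of the stretch and check what remains between C7 and C4. 100% into the stretch of the path in which the bonds change, the electronic energy at B3LYP-D3(BJ)/def2-SVP in the gas phase stands at 48.3 kcal/mol above the minimum at the reactant end of the path; C7-C9 is 1.44 Å long (bond order 0.93), C4-C2 is 1.68 Å long (0.89), C7-C4 is 2.30 Å long (0.06).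

That leaves your second question, the height. The path itself shows a barrier in electronic energy above the minimum at the reactant end of the path at B3LYP-D3(BJ)/def2-SVP in the gas phase that comes to 89.2 kcal/mol. A single-point energy on the same geometries yields a barrier in electronic energy above the minimum at the reactant end of the path at ωB97M-V/def2-TZVP//B3LYP-D3(BJ)/def2-SVP in the gas phase that comes to 89.7 kcal/mol. Concerning the height, the blind forecast of 44.0 kcal/mol for the barrier in electronic energy above the minimum at the reactant end of the path at B3LYP-D3(BJ)/def2-SVP in the gas phase came out 45.2 kcal/mol too low.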